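`CS[C:6](=[S:8])[O:2][C:4](C)(CC1OCCO1)[CH3:3]`

Which of the bonds H3-S8, H3-C3 and C4-O2 are made here, and which are broken? Look at the reaction as drawn: `CS[C:6](=[S:8])[O:2][C:4](C)(CC1OCCO1)[CH3:3]>>CS[C:6]([SH:8])=[O:2].C[C:4](CC1OCCO1)=[CH2:3]`. The step drawn here, read from left to right, is a Chugaev elimination.

What do you have on the left? You have one molecule, `CS[C:6](=[S:8])[O:2][C:4](C)([CH3:3])CC1OCCO1`. Its C6 carries a methylthio group, a double bond to S8 and a single bond to O2, and O2 leads on to C4. Besides O2, C4 carries two methyl groups and a methylene group; C3 is the carbon of one of those methyl groups, and H3 sits on it. The methylene group ends in a ring of five atoms, two of them oxygen.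

And on the right? You have two molecules. One is the alkene `[CH2:3]=[C:4](C)CC1OCCO1`, in which C3 and C4 are joined by a double bond. The other is `CS[C:6](=[O:2])[SH:8]`, in which C6 carries the methylthio group and a double bond to O2, and S8 carries the former H3.

Now the bonds. H3-S8 is the new bond. H3-C3 is lost, as H3 passes from C3 to S8. C4-O2 is lost as well, and this parts the two product molecules. C3-C4 rises to a double bond, O2-C6 rises to a double bond, and C6-S8 drops to a single bond. How large is the ring of reacting atoms? H3, C3, C4, O2, C6 and S8 form a ring of six atoms at the transition state.

One set of geometries, optimised at B3LYP-D3(BJ)/def2-SVP, serves both levels; reaction energies are differences between the separate, relaxed molecules of the two sides; the comparison is of electronic energies in the gas phase. This step's reaction energy reads 13.7 kcal/mol at M06-2X/def2-TZVP and 13.0 kcal/mol at ωB97M-V/def2-TZVP, a shift of -0.7 kcal/mol. For this class (224 counted steps), the median shift is -0.8 kcal/mol and eight of ten fall between -1.3 kcal/mol and -0.3 kcal/mol; this step is among those counted and lies inside that span. For a further step of this class, the estimate of the reaction energy at ωB97M-V/def2-TZVP is the value at M06-2X/def2-TZVP less 0.8 kcal/mol, with a margin of 0.5 kcal/mol (how far that span reaches from its median); what the margin covers is the shift's spread among the counted steps, not the error of either level; 0.5 kcal/mol of margin on a median of 0.8 kcal/mol is more than half: what carries to a further step is the direction of the shift more than its size. Worked on this step, 13.7 kcal/mol less 0.8 kcal/mol makes 12.9 kcal/mol; at ωB97M-V/def2-TZVP the calculation gives 13.0 kcal/mol, 0.1 kcal/mol away, inside the margin; if the 0.8 kcal/mol is left out, the gap comes to 0.7 kcal/mol.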